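How far along its path does the saddle point of this step lie, and where does that position stand among the steps of its class?

At the reactant end of the path, before any bond has started to change, the molecule is `COc1ccccc1C[CH:8]=[O+:3][BH3-:9]`, and the other end of the path is `COc1ccccc1C[CH2:8][O:3][BH2:9]`. As drawn, from left to right, this step is a hydride shift from boron to carbon in the Lewis adduct of a borane and a carbonyl compound.

Take the reactant atom by atom. O3 joins the two parts of the adduct: it is bonded to C8 by a double bond and to B9 by a single bond, and it carries the formal positive charge. B9 carries the formal negative charge and holds three hydrogens, one of them the named H9; the other two stay on B9 through to the product, and boron bears no group but these hydrogens and O3. C8 is the aldehyde carbon. Besides O3 it bears one hydrogen and a methylene group. That methylene group links C8 to a benzene ring of six carbons, and the ring carbon next to the point of attachment bears a methoxy group. The ring and the methoxy group are drawn alike on both sides of the reaction.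

Now the changes. H9 travels between the two ends of the chain H9, B9, O3, C8. The H9-C8 bond forms and the B9-H9 bond breaks. C8-O3 drops to a single bond. B9-O3 is drawn as a single bond on both sides.

The product can then be read off. C8 is now a methylene carbon holding the former H9 and its original hydrogen, so two methylene groups stand in a row between the benzene ring and O3. O3 has single bonds to C8 and to B9. B9 has three neighbours, O3 and two hydrogens, where the reactant gave it four. The formal charges of the adduct are gone, and every atom of the product is drawn neutral.

What remains is where, on this path from the adduct to the product, the saddle point stands.

At B3LYP-D3(BJ)/def2-SVP in the gas phase: electronic energies, counted from the minimum at the reactant end of the path; a bond's progress is the share made of its change in Wiberg bond order between the path's two ends. This step's barrier is 16.0 kcal/mol and its reaction energy -36.6 kcal/mol. The saddle point has H9-C8 at 2.05 Å (bond order 0.07) and B9-H9 at 1.25 Å (bond order 0.86). There the two forming and breaking bonds have come 8% of their way on the mean; in its class, 85 steps computed alike, the median is 10% and eight of ten lie between 4% and 14%: this step lies inside that span. Halved at the median of their reaction energies, -37.5 kcal/mol, these steps show a median of 12% at the saddle points of the more downhill half and of 10% in the other half: 2 points apart, the more downhill half the further along, but step by step the tie is weak (a correlation of -0.16 between reaction energy and progress; short of -0.50): in this class the two halves do not part clearly; this step is of the less downhill half. Over 116 classes computed alike the classes' saddle points lie at a median of 27% in the most downhill third of the classes, by their median reaction energies (-107.7 kcal/mol to -31.9 kcal/mol), of 40% in the middle third and of 51% in the third at the uphill end (-6.0 kcal/mol to +37.8 kcal/mol); this step's class, at -37.5 kcal/mol, stands in the first third; for related steps textbooks know this direction, the more downhill the earlier the saddle point, as the Hammond postulate; inside this step's own class, as said, the halves do not show it. On a next step of this step's class allow for 6 points to either side of the class's median: eight of ten or more of its steps lie within that.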